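In `c1c[cH:4][n:2][n:9][cH:6]1.Cl[C:7]#[CH:8]>>Cl[c:7]1[cH:4]cc[cH:6][cH:8]1.[N:9]#[N:2]`, C6-C8 and C4-C7 have to form, and C6-N9 and N2-C4 have to break. The step drawn here, read from left to right, is a Diels-Alder reaction of a triazine or pyridazine with an alkyne in which dinitrogen leaves in the same kinetic step. From the saddle point the path followed at this level leads down to the aromatic ring and dinitrogen and passes the bicyclic adduct's geometry without stopping at a minimum. The ring partner, `c1c[cH:4][n:2][n:9][cH:6]1`, is pyridazine, a six-membered ring in which the two nitrogen atoms N2 and N9 are bonded to each other. C4 is bonded to N2 and C6 to N9; each of these two carbons bears one hydrogen, and as drawn they are equivalent. The alkyne, `[CH:8]#[C:7]Cl`, is chloroacetylene, with chlorine on C7 and hydrogen on C8, and its two ends differ. In the product `Cl[c:7]1[cH:4]cc[cH:6][cH:8]1`, chlorobenzene, C7 bears the chlorine, and C8-C7, triple in the alkyne, is a ring bond. The other product, `[N:9]#[N:2]`, is dinitrogen, with N9 and N2 joined by a triple bond. All barriers rest on electronic energies from B3LYP-D3(BJ)/def2-SVP; each barrier stands above the separated molecules; the geometries are those optimised in the gas phase, and a solvent model enters by single-point energies on them. This step's barrier is 28.7 kcal/mol in a conductor-like polarizable continuum model of acetonitrile and 28.1 kcal/mol in the SMD (solvation model based on density) continuum model of acetonitrile, and the shift is -0.6 kcal/mol. In the class as counted, 208 steps, a median shift of +0.9 kcal/mol is found, and a span of +0.4 kcal/mol to +1.4 kcal/mol for eight of ten; this step is one of the counted; it lies below that span. If a further step of this class is in question, its barrier in the conductor-like model of acetonitrile plus 0.9 kcal/mol stands for the one in the SMD model of acetonitrile, the margin being 0.5 kcal/mol, the span's greatest distance from the median; the margin tells how well the one model's barrier can stand in for the other's, nothing on either model's accuracy; at 0.5 kcal/mol the margin is over half of the median's 0.9 kcal/mol: the rule says which way the barrier shifts rather than how far. With this step's own numbers the rule reads 28.7 kcal/mol plus 0.9 kcal/mol, or 29.6 kcal/mol; computed in the SMD model of acetonitrile, the barrier is 28.1 kcal/mol, a distance of 1.5 kcal/mol, outside the margin; with nothing added the gap would be 0.6 kcal/mol: on this step the rule does worse than leaving the barrier as it is.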